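`C/[CH:6]=[S+:4]/[O-:8].CC[C:3]#[C:7]C(=O)OC`

How do these two molecules join into one ring, and what does the climb look like?

Let us begin with the ring of atoms in which the bonds change: at the transition state the reacting atoms form a ring of five atoms, namely C6, S4, O8, C7 and C3. These atoms come from two molecules, and the step as drawn is `C/[CH:6]=[S+:4]/[O-:8].CC[C:3]#[C:7]C(=O)OC>>CC[C:3]1=[C:7](C(=O)OC)[O:8][S:4][C@H:6]1C`.

As drawn, from left to right, this step is a 1,3-dipolar cycloaddition of a sulfine (a thiocarbonyl oxide) to an alkyne.

Now read the two partners. In `C/[CH:6]=[S+:4]/[O-:8]`, C6 carries a methyl group and one hydrogen and is joined by a double bond to S4, which bears the formal positive charge. S4 is joined to O8, which bears the formal negative charge. In `CC[C:3]#[C:7]C(=O)OC`, a triple bond joins C3 and C7; C3 carries an ethyl group and C7 carries the methyl ester group. In `CC[C:3]1=[C:7](C(=O)OC)[O:8][S:4][C@H:6]1C` the same atoms make up one ring, with C3 now joined to C6 and C7 now joined to O8.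

Two bonds form, C6-C3 and O8-C7. C6-S4 drops to a single bond, and C3-C7 drops to a double bond. S4-O8 is drawn as a single bond on both sides of the reaction. That is all the drawing tells us; the rest has to come from the calculation, step by step along the path.

For that walk, unless something else is named, an energy here is an electronic energy at B3LYP-D3(BJ)/def2-SVP in the gas phase, and a barrier is counted from the complex of the two partners. In the same way, bond orders are Wiberg bond orders in the IAO basis.

Setting out from the reactant end, look at C6-C3 and O8-C7: at 2% of the stretch of the path in which the bonds change the electronic energy at B3LYP-D3(BJ)/def2-SVP in the gas phase is 11.7 kcal/mol above the complex of the two partners, with C6-C3 at 2.68 Å (bond order 0.06), O8-C7 at 2.57 Å (0.05).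

Where does the transition state lie? The transition state lies at 40% of the stretch of the path in which the bonds change. Judged by how far the bond changes have come, the transition state is early.

How high is the barrier there? The calculation gives a barrier in electronic energy above the complex of the two partners at B3LYP-D3(BJ)/def2-SVP in the gas phase that comes to 20.0 kcal/mol. Beside it stands a barrier in electronic energy above the complex of the two partners at ωB97M-V/def2-TZVP//B3LYP-D3(BJ)/def2-SVP in the gas phase that comes to 26.8 kcal/mol.

How many stages does the path have? The path has a single stage.

And how do C6-C3 and O8-C7 divide the stretch between them? C6-C3 reaches half of its change at 47% of the stretch of the path in which the bonds change, and O8-C7 reaches half of its change at 60% of that stretch.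

Now look again at C6-C3 and O8-C7: at 75% of the stretch of the path in which the bonds change the electronic energy at B3LYP-D3(BJ)/def2-SVP in the gas phase is 3.7 kcal/mol below the complex of the two partners, with C6-C3 at 1.70 Å (bond order 0.88), O8-C7 at 1.78 Å (0.74).

At 75% of that stretch the path is not yet at its end: the energy there lies 51.2 kcal/mol above the minimum at the product end of the path. The calculation finds a reaction energy in electronic energy between the minima at the two ends of the path at B3LYP-D3(BJ)/def2-SVP in the gas phase that comes to -54.9 kcal/mol. The def2-SVP basis is too small for the bonds of oxidised sulfur. B3LYP-D3(BJ)/def2-SVP puts this step's reaction energy too low: on the same geometries ωB97M-V/def2-TZVP gives -46.2 kcal/mol.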